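`[O-][N+](=O)c1[c:10]([N:6]2[CH2:7][C@@H:9]([O:3][C@H:1]([CH2:2]2)[CH3:5])[CH3:4])[n:8]c2c(c(c(cn2C2CC2)C(=O)O)=O)c1`

The part that moves is the six-membered ring C1-C2-N6-C7-C9-O3 in this molecule: `[O-][N+](=O)c1[c:10]([N:6]2[CH2:7][C@@H:9]([O:3][C@H:1]([CH2:2]2)[CH3:5])[CH3:4])[n:8]c2c(c(c(cn2C2CC2)C(=O)O)=O)c1`. I read the ring atom by atom. C1 and C9 both touch O3. C2 and C7 are methylene carbons, and both touch N6. Methyl C5 hangs on C1, and methyl C4 hangs on C9. N6 ties the ring to C10 of the pyridine ring, and C10 sits between N8 and the carbon that bears the nitro group. What happens here is a morpholine ring moving out of its chair. I treat the rest, with its cyclopropyl group and its acid, as a frame. The origin of both geometries and energies is a neural network potential named OrbMol v2.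

The forecaster saw the methyl groups on opposite faces of the ring and concluded that the chair had to carry one of them axial, leaning toward the axial hydrogen on C9 and toward N6, a real but modest penalty at the start. It took an unstrained ring of this type as its reference for both the twist-boat and the barrier. It then lowered the endpoint, reasoning that the twist-boat let C5 swing into a roomier, pseudo-equatorial position and release that strain. It judged N6 flattened by the pull of the electron-poor pyridine ring and the nearby nitro group, which eased torsion around C2-N6 and N6-C7. It set against this the crowding of C2 and C7 by the nitro group and N8, which twisted the amine from the aromatic plane and made any puckering at N6 cost conjugation or add contact. It pictured the transition region as a half-chair with eclipsing along the carbon-carbon bonds, and it trimmed the barrier a little for the strained start. It gave the distant acid no part.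

I turn to the calculation and follow the ring from its start. The potential imitates ωB97M-V in def2-TZVPD. C5 on C1 is axial and C4 on C9 is equatorial in the starting chair. The path starts from this chair, which need not be the lower one. The two minima are a chair and a twist-boat. How tall is the climb? Gas-phase electronic energy is meant, measured from the first minimum, save where noted. I read off a barrier of 8.0 kcal/mol in electronic energy. The path was traced from a single starting conformer. On the barrier in electronic energy the forecaster gave 9.5 kcal/mol, which is 1.5 kcal/mol too high. I also write down a free energy barrier of 8.5 kcal/mol at 298 K (low modes treated after Grimme). Where does the step end? The step ends 4.3 kcal/mol above its start in electronic energy. In free energy at 298 K the end lies at 4.4 kcal/mol against the start. The guess of 4.5 kcal/mol for the end minus the start in electronic energy proved 0.2 kcal/mol too high. I note 3.7 kcal/mol in electronic energy for the reverse step. What does N6 do along the way? The total of the bond angles around N6 moves from about 355° through 359° in the transition state to about 360°. What happens at the bond from N6 to C10? At the transition state the twist about N6-C10 (zero when flat) comes to about 20°. How far does the ring pucker? The total pucker of the ring moves from 0.55 Å through 0.56 Å in the transition structure to 0.69 Å. That is my whole map. Other ways out of this chair, and the other chair, were not computed.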